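Question: how high is the barrier of the step below, and what does that number depend on?

The step is drawn as `C[N:10]1[C:5](=[O:8])[C:3](=[O:7])[CH:6]=[C:1]1c1ccc(-c2ccco2)cc1>>C/[N:10]=[C:1](\c1ccc(-c2ccco2)cc1)[CH:6]=[C:3]=[O:7].[C-:5]#[O+:8]`, and its reactant holds a five-membered ring. N10 carries a methyl group, C5 and C3 each carry a carbonyl oxygen (O8 and O7), C6 carries a hydrogen, and C1 carries a phenyl ring with a furyl group at its para position. C5 stands between N10 and C3.

The step drawn here, read from left to right, is a loss of carbon monoxide from a pyrrole-2,3-dione to an imidoylketene.

Two bonds break, N10-C5 and C5-C3, and C5 leaves with O8 as carbon monoxide, with C5-O8 rising to a triple bond. In the open chain that remains, N10-C1 rises to a double bond, C3-C6 rises to a double bond, and C6-C1 drops to a single bond.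

How high is the saddle point of this change, how does the figure vary with the kind of energy, and what do other levels and media make of it?

For all figures here, barriers are counted from the reactant at its lowest located minimum; unless something else is named they are given in electronic energy, in the gas phase, at ωB97M-V/def2-TZVP//B3LYP-D3(BJ)/def2-SVP. On that footing the step has a barrier of 43.5 kcal/mol in electronic energy above the reactant at its lowest located minimum at ωB97M-V/def2-TZVP//B3LYP-D3(BJ)/def2-SVP in the gas phase.

The first term beyond the bare electronic energy is the zero-point energy, and the step then has a barrier of 39.9 kcal/mol in electronic energy with zero-point energy above the reactant at its lowest located minimum at ωB97M-V/def2-TZVP//B3LYP-D3(BJ)/def2-SVP in the gas phase. On the geometry's own level, going from electronic energy to electronic energy with zero-point energy at B3LYP-D3(BJ)/def2-SVP in the gas phase lowers the barrier, counted from the reactant at its lowest located minimum, by 3.6 kcal/mol.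

Enthalpy comes next, with a barrier of 40.7 kcal/mol in enthalpy above the reactant at its lowest located minimum at ωB97M-V/def2-TZVP//B3LYP-D3(BJ)/def2-SVP in the gas phase. For the same change of kind, going from electronic energy to enthalpy at B3LYP-D3(BJ)/def2-SVP in the gas phase lowers the barrier, counted from the reactant at its lowest located minimum, by 2.8 kcal/mol.

The free energy of activation is the difference in free energy between the saddle point and the reactant at a stated temperature and standard state.

Here the step has a barrier of 38.6 kcal/mol in free energy (harmonic, 1 atm) above the reactant at its lowest located minimum at ωB97M-V/def2-TZVP//B3LYP-D3(BJ)/def2-SVP in the gas phase. On the geometry's own level, going from electronic energy to free energy (harmonic, 1 atm) at B3LYP-D3(BJ)/def2-SVP in the gas phase lowers the barrier, counted from the reactant at its lowest located minimum, by 4.9 kcal/mol.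

The treatment of low modes is the next choice, and it gives a barrier of 39.0 kcal/mol in free energy (low modes after Grimme, 1 atm) above the reactant at its lowest located minimum at ωB97M-V/def2-TZVP//B3LYP-D3(BJ)/def2-SVP in the gas phase. Its shift on the geometry's own level is this: going from electronic energy to free energy (low modes after Grimme, 1 atm) at B3LYP-D3(BJ)/def2-SVP in the gas phase lowers the barrier, counted from the reactant at its lowest located minimum, by 4.5 kcal/mol.

The standard state comes last among the kinds of energy. The harmonic treatment gives a barrier of 38.6 kcal/mol in free energy (harmonic, 1 M) above the reactant at its lowest located minimum at ωB97M-V/def2-TZVP//B3LYP-D3(BJ)/def2-SVP in the gas phase. The treatment after Grimme gives a barrier of 39.0 kcal/mol in free energy (low modes after Grimme, 1 M) above the reactant at its lowest located minimum at ωB97M-V/def2-TZVP//B3LYP-D3(BJ)/def2-SVP in the gas phase.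

Now the level of theory: keeping the structures of the saddle point and of the minima on both sides as B3LYP-D3(BJ)/def2-SVP gave them, the barrier in electronic energy above the reactant at its lowest located minimum in the gas phase is 45.8 kcal/mol at B3LYP-D3(BJ)/def2-SVP, 43.3 kcal/mol at M06-2X/6-311+G(d,p), 43.6 kcal/mol at M06-2X/def2-TZVP and 43.5 kcal/mol at ωB97M-V/def2-TZVP. Taken one at a time, set against B3LYP-D3(BJ)/def2-SVP, M06-2X/6-311+G(d,p)//B3LYP-D3(BJ)/def2-SVP lowers the barrier, counted from the reactant at its lowest located minimum, by 2.5 kcal/mol, both in electronic energy in the gas phase. In the same comparison, set against B3LYP-D3(BJ)/def2-SVP, M06-2X/def2-TZVP//B3LYP-D3(BJ)/def2-SVP lowers the barrier, counted from the reactant at its lowest located minimum, by 2.2 kcal/mol, both in electronic energy in the gas phase.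

The medium is the last variation. First, going from the gas phase to a conductor-like polarizable continuum model of toluene at B3LYP-D3(BJ)/def2-SVP, in electronic energy, raises the barrier, counted from the reactant at its lowest located minimum, by 2.9 kcal/mol. Next, going from the gas phase to the SMD (solvation model based on density) continuum model of toluene at B3LYP-D3(BJ)/def2-SVP, in electronic energy, raises the barrier, counted from the reactant at its lowest located minimum, by 4.7 kcal/mol. Then, going from the gas phase to a conductor-like polarizable continuum model of acetonitrile at B3LYP-D3(BJ)/def2-SVP, in electronic energy, raises the barrier, counted from the reactant at its lowest located minimum, by 5.5 kcal/mol. Finally, going from the gas phase to the SMD (solvation model based on density) continuum model of acetonitrile at B3LYP-D3(BJ)/def2-SVP, in electronic energy, raises the barrier, counted from the reactant at its lowest located minimum, by 7.0 kcal/mol.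

The step leads to the open chain and carbon monoxide. It has a 29.3 kcal/mol reaction energy in electronic energy between the minima at the two ends of the path at ωB97M-V/def2-TZVP//B3LYP-D3(BJ)/def2-SVP in the gas phase. It also has a 38.7 kcal/mol reaction energy in electronic energy between the minima at the two ends of the path at B3LYP-D3(BJ)/def2-SVP in the gas phase.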